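How high is the price of removing a nitro group and a neighbouring hydrogen in one elementary step, and what has become of each bond at the top? The reaction as drawn is `COC(=O)[CH2:7][C:5]1([N+:1](=[O:3])[O-:8])CCCC1>>COC(=O)[CH:7]=[C:5]1CCCC1.[N:1](=[O:3])[OH:8]`. As drawn, from left to right, this step is a five-centre loss of nitrous acid from a nitroalkane.

C5 is a ring carbon that bears the nitro group through C5-N1. Its neighbour C7 carries the ester group and the hydrogen H7. The five-membered ring of carbons stands unchanged on both sides of the arrow. As drawn, H7-O8 forms, H7-C7 and C5-N1 break, and C7-C5 rises to a double bond. So a hydrogen has to travel from carbon to an oxygen of the nitro group, and the carbon-nitrogen link has to open.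

Three questions are open. Do the two halves of the hydrogen's move run as one motion? How far has the carbon-nitrogen bond gone while the hydrogen is in transit? Does the path pause at any intermediate?

Begin with the reactant, which has H7-C7 measuring 1.10 Å at the reactant end of the path and C5-N1 measuring 1.54 Å. The optimised saddle point has lengths of 1.26 Å for H7-O8 and 1.36 Å for H7-C7 and 2.22 Å for C5-N1 at the transition state, and the new bond ends with H7-O8 measuring 0.98 Å at the product end of the path. For the hydrogen, along the path H7-C7 and H7-O8 change together. The path runs in one stage, through a transition state with the ester carbonyl group s-cis to the forming C7-C5 double bond and with a single imaginary frequency of 1349i cm-1. What does that motion contain? Of the stretching of the three forming and breaking bonds in the imaginary mode, H7-C7 makes up 51%, and of the stretching of the three forming and breaking bonds in the imaginary mode, C5-N1 makes up 0%.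

How far has each bond come? The charges are IAO charges and the bond orders are of Wiberg's kind, in the IAO basis, at B3LYP-D3(BJ)/def2-SVP. H7-O8 stands at 52% of its change in bond order at the transition state; H7-C7 stands at 58% of its change in bond order. C5-N1 stands at 71% of its change in bond order, and the three forming and breaking bonds have made 60% of their change in bond order on average. The transition state is late, with a synchronicity of 0.91 at the transition state. In absolute terms, the bond order of H7-C7 at the transition state, 0.42, is larger than that of C5-N1, 0.24. The bonds around the reacting centre show a bond order of 1.30 for C7-C5 at the transition state, a bond order of 1.33 for N1-O8 and a bond order of 1.68 for N1-O3.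

Where does charge go as the carbon-nitrogen bond opens? On nitrogen the comparison is 0.55 e on N1 at the reactant end of the path against 0.29 e on N1 at the transition state. On the travelling hydrogen it is 0.16 e on H7 at the reactant end of the path against 0.29 e on H7 at the transition state.

The price asked about at the start comes next. The level is ωB97M-V/def2-TZVP//B3LYP-D3(BJ)/def2-SVP in the gas phase, the energies are given in free energy (low modes after Grimme, 1 M) and a barrier is counted from the reactant at its lowest located minimum, unless something else is named. The climb comes out as a 36.3 kcal/mol barrier at ωB97M-V/def2-TZVP//B3LYP-D3(BJ)/def2-SVP in the gas phase, in free energy (low modes after Grimme, 1 M), above the reactant at its lowest located minimum. The step closes with a 3.3 kcal/mol reaction energy at ωB97M-V/def2-TZVP//B3LYP-D3(BJ)/def2-SVP in the gas phase, in free energy (low modes after Grimme, 1 M), between the separate, relaxed molecules of the two sides.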